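`C[C:1](C)=[S+:2][O-:8].CC(=O)O[C:7]1=[CH:5]CCC1`

C1 of the sulfine carries two methyl groups and is doubly bonded to S2, which has a formal positive charge and is joined to O8, the atom with the formal negative charge; C7 of the alkene carries an acetoxy group and is doubly bonded to C5, which carries one hydrogen. The reaction as drawn is `C[C:1](C)=[S+:2][O-:8].CC(=O)O[C:7]1=[CH:5]CCC1>>CC(=O)O[C@@:7]12CCC[C@@H:5]1[O:8][S:2][C:1]2(C)C`. The step drawn here, read from left to right, is a 1,3-dipolar cycloaddition of a sulfine (a thiocarbonyl oxide) to an alkene. The group on the reacting carbon of the ring sits under the dipole's middle atom, and the ring that holds the reacting double bond points away from that atom. The left side holds two separate molecules. One is the small sulfine `C[C:1](C)=[S+:2][O-:8]`, an open chain of C1, S2 and O8. The other is the acetate ester `CC(=O)O[C:7]1=[CH:5]CCC1`, whose carbon ring has five members. The right side holds one molecule, `CC(=O)O[C@@:7]12CCC[C@@H:5]1[O:8][S:2][C:1]2(C)C`, made of two fused five-membered rings. The bond shared by these rings is C7-C5, which drops to a single bond. C1-C7 forms and joins the carbon with the two methyl groups to the carbon with the acetoxy group. O8-C5 forms in the same step and places the oxygen on the carbon with the hydrogen. C1-S2 drops to a single bond. The new ring holds S2 and O8 as neighbours, and the product has no formal charges. Its drawing defines the configuration at C7 and C5. The comparison is of electronic energies in the gas phase; one set of geometries, optimised at B3LYP-D3(BJ)/def2-SVP, serves both levels; a reaction energy is the difference between the separate, relaxed molecules of the two sides. This step's reaction energy reads -39.5 kcal/mol at B3LYP-D3(BJ)/def2-SVP and -21.2 kcal/mol at B3LYP-D3(BJ)/def2-TZVP; the shift is +18.3 kcal/mol. Within the class, over 512 counted steps, the median shift is +18.3 kcal/mol and eight of ten fall between +17.3 kcal/mol and +19.8 kcal/mol; not among those counted, this step lies inside that span. With a further step of this class in hand, the class's rule gives its reaction energy at B3LYP-D3(BJ)/def2-TZVP as the one at B3LYP-D3(BJ)/def2-SVP plus 18.3 kcal/mol, usually to within 1.5 kcal/mol (how far the span above reaches from its median); that margin is on the change of level alone. On this step -39.5 kcal/mol plus 18.3 kcal/mol gives -21.2 kcal/mol, which is the value computed at B3LYP-D3(BJ)/def2-TZVP to the tenth.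

How often such an estimate holds was counted on some computed cases of the class; for further cases it may hold less often.

With the geometries unchanged, a better level, ωB97M-V/def2-TZVP, gives this step a reaction energy of -33.0 kcal/mol.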